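Same on both sides of this step: every bond, every ring, the whole connectivity, with start and end drawn alike. Here is the molecule: `O=C(c1ccc[c:6](n1)-[c:4]1[c:10](-[c:3]2[cH:9]c(cc[c:5]2[O:1]Cc2ccccc2)Cl)[cH:8]cs1)O`. The thiophene carries a pyridine ring with a carboxylic acid on C4 and a chlorinated benzene ring with a benzyloxy group on C10, and the part that moves is C10-C3. No bond forms or breaks: this is the passage of two joined aromatic rings through a common plane. Around C10-C3, C5 bears an ether oxygen, C9 bears a hydrogen, C4 bears an aryl ring and C8 bears a hydrogen. Going through the plane brings C4 past C9 and C8 past C5. A neural network potential named OrbMol v2 yielded the energies and structures. Before any of that ran, the forecast came from the drawing alone.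

The forecaster saw the bulky groups lying on opposite sides in the crossing, with no large group forced against another, and took that as what kept the barrier moderate. The outward splay of substituents on the thiophene ring seemed to ease the contacts further than a benzene ring would have. The forecaster also let the pyridyl ring tilt to show its face to H9, let the benzyloxy chain swing away from C8, left the remainder to in-plane bending, and judged the oxygen contact soft. Even so, the pyridyl contact with H9 still looked like a real clash, and the conjugation gained on flattening seemed only a small offset. The face-to-face attraction between the pyridine and benzene rings at the start was lost in the flat form, and that pushed the estimate up. For the starting shape, the forecaster pictured the neighbours holding the rings well twisted but short of perpendicular, with the stacking favouring a moderate tilt.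

Now the calculation, geometry first. The twist of one ring against the other is about 55° in the first minimum, 1° in the transition structure and about 85° in the second minimum. At the saddle point the torsion angle C4-C10-C3-C5 comes to 179°. Where C4 passes C9, the nearest approach is C6···H9 at 2.20 Å. Where C8 passes C5, H8···O1 closes to 2.09 Å at the transition state. C10-C3 reads 1.49 Å at the transition state, against 1.48 Å in the first minimum and 1.48 Å in the second minimum. The angle C10-C3-C9 is 120° at all three points. A turn about C6-C4 comes with the motion, and a turn about C5-O1 comes with the motion. The potential mimics ωB97M-V in def2-TZVPD. The guess of 60° for the twist at the start was about 5° too wide. Energies are gas-phase electronic energy, counted from the starting minimum. The path needs a climb of 13.0 kcal/mol to the saddle point. The path began from one starting conformer. For the barrier the forecast was 9.0 kcal/mol, 4.0 kcal/mol too low. The second minimum sits behind a barrier of 9.9 kcal/mol for the way back. Counted from the start, the final form is 3.1 kcal/mol higher. Only this passage was computed, not the one that brings C4 past C5.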